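The bonds to make and to break, named by atom label, come off this drawing: `[Cl:2][C:3][Cl:4].C[Si](C)(C)[C:5]#[CH:8]>>C[Si](C)(C)[C:5]1=[CH:8][C@:3]1([Cl:2])[Cl:4]`. As drawn, from left to right, this step is an addition of a singlet carbene to an alkyne (a cyclopropene forms).

Two bonds form, C3-C8 and C3-C5, and no drawn bond breaks. The reactant side holds two molecules. One is dichlorocarbene, a single carbon, C3, bonded to two chlorine atoms, Cl2 and Cl4, with nothing else attached. The other is trimethylsilylacetylene, in which C5 and C8 share a triple bond. C5 carries the silicon of the trimethylsilyl group, and C8 carries one hydrogen. The product side holds one molecule, a cyclopropene whose three-membered ring is made of C3, C5 and C8. C8-C5 is drawn there as a double bond. C3 now has four bonds, two to chlorine and two into the ring.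

All energies are electronic energies in the gas phase; one set of geometries, optimised at B3LYP-D3(BJ)/def2-SVP, serves both levels; reaction energies are differences between the separate, relaxed molecules of the two sides. For this step the calculation gives a reaction energy of -70.1 kcal/mol at B3LYP-D3(BJ)/def2-SVP and of -63.7 kcal/mol at ωB97M-V/def2-TZVP: a shift of +6.4 kcal/mol. Among the 239 steps counted for this class, shifts run from +5.0 kcal/mol to +7.3 kcal/mol in eight cases of ten, with a median of +6.1 kcal/mol; this step is among those counted and lies inside that span. For a further step in this class, the reaction energy at ωB97M-V/def2-TZVP is estimated as the one at B3LYP-D3(BJ)/def2-SVP plus 6.1 kcal/mol, with a margin of 1.2 kcal/mol, that span's farthest reach from its median; it is the shift's spread that the margin measures: how near either level comes to the true value is another matter. On this step: -70.1 kcal/mol plus 6.1 kcal/mol gives -64.0 kcal/mol, against -63.7 kcal/mol at ωB97M-V/def2-TZVP; the difference, 0.3 kcal/mol, is inside the margin.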